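Which number is "the barrier" when this bicyclic compound loses nitrogen?

Let us begin with the drawing, `CCC[C@H]1C[C@:6]2(C)[N:3]=[N:5][C@H:1]1[N:8]=[N:2]2`. C6 carries a methyl group. C1 carries one hydrogen, and its carbon neighbour in the ring carries the propyl group. Two bridges of two nitrogens each join C1 and C6, one through N3 and N5, the other through N2 and N8. The step breaks C6-N2 and N8-C1. N2 and N8 leave as a nitrogen molecule. What remains is the six-membered ring of `CCC[C@@H]1C=NN=C(C)C1`.

From these structures one would expect both bonds to break in one concerted event. The forecaster reasoned that the strong triple bond of the departing nitrogen molecule should carry the step downhill. The forecaster pictured the emerging double bonds at C1 and C6 in conjugation with the remaining azo bridge (a slip, since N3-N5 drops to a single bond as they form, leaving them conjugated with each other), and it concluded that the climb should be easy.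

Before any number can mean anything, we have to fix a convention. The level is ωB97M-V/def2-TZVP//B3LYP-D3(BJ)/def2-SVP in the gas phase and the energies are given in electronic energy, unless something else is named; a barrier is counted from the reactant at its lowest located minimum. For the saddle point of this step, the calculation finds a barrier in electronic energy above the reactant at its lowest located minimum at ωB97M-V/def2-TZVP//B3LYP-D3(BJ)/def2-SVP in the gas phase that comes to 13.1 kcal/mol. The blind forecast of 15.0 kcal/mol for the barrier in electronic energy above the reactant at its lowest located minimum at ωB97M-V/def2-TZVP//B3LYP-D3(BJ)/def2-SVP in the gas phase was 1.9 kcal/mol too high, which counts as a hit. Turning to the energy of the whole reaction, the blind forecast of -52.0 kcal/mol for the reaction energy in electronic energy between the separate, relaxed molecules of the two sides at ωB97M-V/def2-TZVP//B3LYP-D3(BJ)/def2-SVP in the gas phase was 16.8 kcal/mol too low.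

Now stay at that one saddle point and change only the kind of energy, since each of the following numbers is a correct barrier of its own kind. Vibrations enter with the first correction, which brings a barrier in electronic energy with zero-point energy above the reactant at its lowest located minimum at ωB97M-V/def2-TZVP//B3LYP-D3(BJ)/def2-SVP in the gas phase that comes to 11.2 kcal/mol. Thermal terms come next, and with them the step has a barrier in enthalpy above the reactant at its lowest located minimum at ωB97M-V/def2-TZVP//B3LYP-D3(BJ)/def2-SVP in the gas phase that comes to 11.4 kcal/mol.

The free energy of activation is the free-energy difference between the saddle point and the reactant, taken at a stated temperature and standard state. In its plainest form, the calculation arrives at a barrier in free energy (harmonic, 1 atm) above the reactant at its lowest located minimum at ωB97M-V/def2-TZVP//B3LYP-D3(BJ)/def2-SVP in the gas phase that comes to 10.9 kcal/mol. A separate treatment of the soft vibrations gives a barrier in free energy (low modes after Grimme, 1 atm) above the reactant at its lowest located minimum at ωB97M-V/def2-TZVP//B3LYP-D3(BJ)/def2-SVP in the gas phase that comes to 10.9 kcal/mol. Finally, with the standard state changed as well, the step has a barrier in free energy (low modes after Grimme, 1 M) above the reactant at its lowest located minimum at ωB97M-V/def2-TZVP//B3LYP-D3(BJ)/def2-SVP in the gas phase that comes to 10.9 kcal/mol.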